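Look at this reaction with me: `c1ccc([C@H:5]2O[CH2:6][CH:3]=[CH:7]2)nc1>>c1ccc(-[c:5]2o[cH:6][cH:3][cH:7]2)nc1.[H][H]`. Which bonds have to be made, and which broken? H5-H6 forms, H5-C5 breaks and C6-H6 breaks. That makes one new bond and two lost ones, and each of the three involves a hydrogen atom.

What are the molecules? On the left stands the reactant `C1=C[C@@H](c2ccccn2)OC1`, a dihydrofuran with a pyridine ring attached. On the right you find the product `c1ccc(-c2ccco2)nc1`, a furan joined to a pyridine ring, and beside it `[H][H]`, dihydrogen. The ring of the reactant holds one oxygen and four carbons, and the furan ring of the product is built from those very atoms.

As drawn, from left to right, this step is a loss of dihydrogen from a five-membered ring (a 1,4-elimination across the ring).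

Now walk round the ring with me. What sits on C5? It carries H5, the ring oxygen, C7 and the pyridine ring, which is joined through the carbon next to its nitrogen. C5 is the one stereocentre of the reactant, and the product has none. And what sits on C6? It carries H6, another hydrogen that stays on C6 in the product, the ring oxygen and C3. So C6 bears no group other than hydrogen. The ring oxygen bridges C5 and C6, which puts it next to both reacting carbons. The other way round the ring from C5 to C6 runs through C7 and C3, each with one hydrogen, and these two carbons share the double bond of the reactant.

What becomes of that double bond? C5-C7 gains double-bond character. C3-C6 gains double-bond character, and C7-C3 drops to a single bond. Count the neighbours and you see C5 go from four to three, and C6 go from four to three as well. The bonds of the pyridine ring and the bonds to the ring oxygen stand outside the list of bonds that change.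

So where on its path does the saddle point of this step lie, and where does it stand among its like?

How far a bond has come means the share that it has made of its change in Wiberg bond order between the path's two ends; energies are electronic, at B3LYP-D3(BJ)/def2-SVP, in the gas phase, counted from the minimum at the reactant end of the path. The step has a barrier of 48.7 kcal/mol and a reaction energy of +6.8 kcal/mol. The saddle point has H5-H6 at 1.07 Å (bond order 0.41), H5-C5 at 1.51 Å (bond order 0.44) and C6-H6 at 1.47 Å (bond order 0.49). At the saddle point the three forming and breaking bonds have come 46% of their way on the mean; its class, 128 steps computed alike, has a median of 47%, with eight of ten from 45% to 55%: this step lies at the lower edge of that span, within a point of its end. Cut in two at their median reaction energy, +10.1 kcal/mol, these steps part so: the less uphill half has its saddle points at a median of 45%, the other half at 48%: in this class the bonds have come less far at the saddle points of the less uphill steps; this step is of the less uphill half. The 87 classes computed alike, cut in three by their median reaction energies: in the most downhill third (-107.9 kcal/mol to -31.5 kcal/mol) the classes' saddle points lie at a median of 27%, in the middle third at 39%, in the third at the uphill end (-9.5 kcal/mol to +39.7 kcal/mol) at 51%; this step's class, at +10.1 kcal/mol, is of the last third; for related steps textbooks know this direction, the more downhill the earlier the saddle point, as the Hammond postulate. On a next step of this step's class allow for 8 points to either side of the class's median: eight of ten or more of its steps lie within that; less far the less uphill that next step is.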